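`CC[C:8](=[C:5]=[O:3])[C:4](C)=[O:6].FC(F)(F)[CH:1]=[O:10]>>CC[C:8]1=[C:4](C)[O:6][C@@H:1](C(F)(F)F)[O:10][C:5]1=[O:3]`

`CC[C:8](=[C:5]=[O:3])[C:4](C)=[O:6].[CH2:1]=[O:10]>>CC[C:8]1=[C:4](C)[O:6][CH2:1][O:10][C:5]1=[O:3]`

Taken from left to right as drawn, the one reaction is a [4+2] cycloaddition of an alpha-oxoketene with a carbonyl compound to a 1,3-dioxin-4-one and so is the other.

One group separates the two reactions: the trifluoromethyl member carries a trifluoromethyl group on C1 where the hydrogen member carries a hydrogen. On the left-hand side of each stand two molecules. One of them, the same in both members, is the alpha-oxoketene, in which C8 holds the ketene carbon C5, with its oxygen O3, and the ketone carbon C4, with its oxygen O6. The other is the carbonyl compound, with C1 double-bonded to O10: an aldehyde with the trifluoromethyl group on C1 in the trifluoromethyl member, and formaldehyde, with two hydrogens on C1, in the hydrogen member. On the right-hand side of each stands one molecule, a six-membered ring of C1, O6, C4, C8, C5 and O10. The bond changes are the same in both members. Two new bonds appear: O6-C1 forms, and C5-O10 forms. Three double bonds are gone: C1-O10 drops to a single bond, O6-C4 drops to a single bond, and C8-C5 drops to a single bond. C4-C8 rises to a double bond. The changed group sits directly on C1, an atom whose bonds change, on both sides; in the ring, C1 lies between O6 and O10.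

One definition serves both members: right-hand side less left-hand side, taken between the separate, relaxed molecules of the two sides; reactants and products keep the structures optimised at B3LYP-D3(BJ)/def2-SVP, at whichever level their energy is computed; what is compared throughout is the electronic reaction energy in the gas phase; lower means further towards the negative; at 1.0 kcal/mol or less apart, two reaction energies are too close to call.

At B3LYP/def2-SVP, -30.1 kcal/mol is computed as the reaction energy of the trifluoromethyl member, -32.6 kcal/mol as that of the hydrogen member: the hydrogen member is lower in reaction energy by 2.5 kcal/mol.

At B3LYP-D3(BJ)/def2-SVP the reaction energy of the trifluoromethyl member is -36.5 kcal/mol and that of the hydrogen member -37.0 kcal/mol; neither is named as the lower, since 0.5 kcal/mol is too close to call.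

On paper, the hydrogen member's reaction forwards and the trifluoromethyl member's backwards add up to an exchange, whose energy is the hydrogen member's reaction energy less the trifluoromethyl member's.

The step from B3LYP/def2-SVP to B3LYP-D3(BJ)/def2-SVP changes the reaction energy of the trifluoromethyl member by -6.4 kcal/mol and that of the hydrogen member by -4.4 kcal/mol; the difference between the two changes by 2.0 kcal/mol, from -2.5 kcal/mol to -0.5 kcal/mol.

For this class the count runs over 824 pairs, which draw on 468 reactions: 0.5 kcal/mol is the median size of a difference's change, 5.6 kcal/mol that of a reaction energy's shift; in eight pairs out of ten the change is 1.1 kcal/mol or less; a lower member can be named at B3LYP/def2-SVP in 568 pairs: at B3LYP-D3(BJ)/def2-SVP the same member is lower in 499, the other in 1, and the call is too close in 68; that count includes this pair.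

Looking ahead to the next pair of this class, the difference at B3LYP/def2-SVP is kept as the estimate at B3LYP-D3(BJ)/def2-SVP, with 1.1 kcal/mol either way covering eight cases out of ten; the ranking is kept in 499 of 568 ranked pairs; single reaction energies are shifted at least twice as much, 5.6 kcal/mol against 0.5 kcal/mol in the median; the counts compare one setting with the other and give no verdict on either level.

Carried over unchanged, this pair's difference would be off by 2.0 kcal/mol, outside the 1.1 kcal/mol allowed; the hydrogen member lies lower at B3LYP/def2-SVP, while at B3LYP-D3(BJ)/def2-SVP no lower member can be named.

How often such an estimate holds was counted on some computed cases of the class; for further cases it may hold less often.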